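Two bonds have to be made in `COC(=O)[C:7](C)=[N+:9]=[N-:1].C[C:5]#[C:6]C(F)(F)F>>COC(=O)[C@:7]1(C)[N:9]=[N:1][C:5](C)=[C:6]1C(F)(F)F`: C7-C6 and N1-C5. Neither exists in the two starting molecules. Nothing is drawn as broken outright: the atoms joined in the reactants stay joined. C7-N9, drawn double in `COC(=O)[C:7](C)=[N+:9]=[N-:1]`, drops to a single bond in `COC(=O)[C@:7]1(C)[N:9]=[N:1][C:5](C)=[C:6]1C(F)(F)F`. C6-C5, drawn triple in `C[C:5]#[C:6]C(F)(F)F`, is drawn double there. N9 carries a formal plus and N1 a formal minus in the diazo partner; both are uncharged in the ring. The five atoms C7, N9, N1, C5 and C6 make up the ring of that product.

The drawing also fixes who meets whom. C7, with its ester group and methyl group, is joined to C6, the carbon with the trifluoromethyl group; N1, the terminal nitrogen, is joined to C5, the carbon with the methyl group. Each of these groups stays on its carbon. In the ring C7 has four different neighbours: the ester group, the methyl group, N9 and C6.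

As drawn, from left to right, this step is a 1,3-dipolar cycloaddition of a diazo compound to an alkyne.

A name is only a name; the atoms still have to be followed. Two conventions come ahead of any number. Unless something else is named, an energy here is an electronic energy at B3LYP-D3(BJ)/def2-SVP in the gas phase and a barrier is counted from the complex of the two partners. The bond orders are of Wiberg's kind, in the IAO basis and the charges are IAO charges.

How far is C7 from C6, and N1 from C5, near the start of the stretch in which the bonds change? 2% of the way along the stretch of the path in which the bonds change, the electronic energy at B3LYP-D3(BJ)/def2-SVP in the gas phase lies 11.2 kcal/mol above the complex of the two partners; C7-C6 measures 2.66 Å (bond order 0.06), N1-C5 measures 2.60 Å (0.06).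

Where does the transition state lie? The transition state lies at 36% of the stretch of the path in which the bonds change. What stands between C7 and C6, and between N1 and C5, at that point? 36% of the way along the stretch of the path in which the bonds change, the electronic energy at B3LYP-D3(BJ)/def2-SVP in the gas phase lies 18.9 kcal/mol above the complex of the two partners; C7-C6 measures 2.29 Å (bond order 0.28), N1-C5 measures 2.23 Å (0.28).

Do the bond orders there call the transition state early or late? Early or late is judged here by the bond orders: on average the two forming bonds have come 27% of their way at the transition state (early under 40%, late over 60%), which makes it early; the place on the way, in per cent of the stretch, is a second measure.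

And how high is it? The calculation gives a barrier of 18.9 kcal/mol at B3LYP-D3(BJ)/def2-SVP in the gas phase, in electronic energy, above the complex of the two partners. Beside that height stands a barrier of 20.3 kcal/mol at ωB97M-V/def2-TZVP//B3LYP-D3(BJ)/def2-SVP in the gas phase, in electronic energy, above the complex of the two partners. Along the path the bonds change in one stage.

What lengths and bond orders do C7-C6 and N1-C5 have towards the close of the stretch? 97% of the way along the stretch of the path in which the bonds change, the electronic energy at B3LYP-D3(BJ)/def2-SVP in the gas phase lies 26.9 kcal/mol below the complex of the two partners; C7-C6 measures 1.63 Å (bond order 0.93), N1-C5 measures 1.54 Å (0.99).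

The point at 97% of that stretch is not the path's end: its energy stands 14.6 kcal/mol above the minimum at the product end of the path. The step as a whole carries a reaction energy of -41.5 kcal/mol at B3LYP-D3(BJ)/def2-SVP in the gas phase, in electronic energy, between the minima at the two ends of the path.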